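`CC(C)[C:8]1=[CH:9][CH:6]=[CH:5][C@@H:7]1[SiH3:4]>>CC(C)[C:8]1([SiH3:4])[CH:9]=[CH:6][CH:5]=[CH:7]1`

`CO[C:8]1=[CH:9][CH:6]=[CH:5][C@@H:7]1[SiH3:4]>>CO[C:8]1([SiH3:4])[CH:9]=[CH:6][CH:5]=[CH:7]1`

The pair shown is made of two reactions of a single class: from left to right as drawn, a [1,5]-sigmatropic shift of a silyl group around a cyclopentadiene ring each time.

Common to the isopropyl member and the methoxy member is a five-membered carbon ring of C5, C6, C7, C8 and C9 that carries one silyl group, with Si4 as its silicon. The left-hand side of each reaction is a cyclopentadiene with the silyl group on C7, a ring carbon that also bears a hydrogen. The right-hand side is a cyclopentadiene with the silyl group on C8. The right-hand side has one new bond, Si4-C8, and Si4-C7 is lost. C7-C5 and C9-C6 rise to double bonds, and C8-C9 and C6-C5 drop to single bonds. The one group changed is the substituent on C8: an isopropyl group in the isopropyl member, a methoxy group in the methoxy member. On each side it stands directly on C8, an atom whose bonds change. On the left-hand side C8 is a doubly bonded ring carbon next to C7; on the right-hand side the group shares C8 with the silyl group.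

The structures of reactants and products were optimised once, in the gas phase, and both media use them; a difference of 1.0 kcal/mol or less is too close to call; above that, the lower reaction energy is the more negative or less positive one; right-hand side less left-hand side, taken between the reactant and the product, each at its lowest located minimum: that is either member's reaction energy; the level B3LYP-D3(BJ)/def2-SVP and electronic energy are common to the four reaction energies.

The isopropyl member's reaction energy in the gas phase amounts to 3.7 kcal/mol, the methoxy member's to 14.8 kcal/mol, so that the isopropyl member lies 11.1 kcal/mol lower.

The reaction energies in a conductor-like polarizable continuum model of toluene are 3.8 kcal/mol (the isopropyl member) and 14.8 kcal/mol (the methoxy member); the two differ by 11.0 kcal/mol, with the isopropyl member the lower.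

The difference, the methoxy member's reaction energy less the isopropyl member's, is itself a reaction energy: that of a formal exchange, the methoxy member's reaction run forwards and the isopropyl member's run backwards.

As the medium changes, the isopropyl member's reaction energy shifts by +0.1 kcal/mol, the methoxy member's by 0.0 kcal/mol: the difference goes from +11.1 kcal/mol to +11.0 kcal/mol, a change of 0.1 kcal/mol.

In this class, where 127 pairs of 106 reactions are counted, a pair's difference changes by a median of 0.2 kcal/mol, against 0.1 kcal/mol for a reaction energy alone, both as sizes; in eight pairs out of ten the change is 0.3 kcal/mol or less; a lower member can be named in the gas phase in 108 pairs: in the conductor-like model of toluene the same member is lower in 105, the other in none, and the call is too close in 3; this pair is part of that count.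

On a further pair from this class, take the difference in the conductor-like model of toluene to be its value in the gas phase: within 0.3 kcal/mol of that value eight times out of ten; in 105 of the 108 ranked pairs the lower member stays the same; in this class one reaction energy alone shifts no more than a difference changes: 0.1 kcal/mol against 0.2 kcal/mol in the median; the 0.3 kcal/mol reflects how the differences scatter, not how accurate the continuum model is.

Carried over unchanged, this pair's difference would be off by 0.1 kcal/mol, within the 0.3 kcal/mol allowed; the ranking is the same both times: the isopropyl member lies lower in the gas phase and in the conductor-like model of toluene.

How often such an estimate holds was counted on some computed cases of the class; for further cases it may hold less often.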